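Student: Which bonds change in this step, and what does its barrier say about a further step of the same kind?

Tutor: Take the reaction as drawn, `C[C@H]1[C@H](C(=O)N(C)C)[C@@H:7]2[C:3](=O)[O:8][C@H:6]1[CH:9]=[CH:5]2>>O=[C:3]=[O:8].C[C@H]1[C@H](C(=O)N(C)C)[CH:7]=[CH:5][CH:9]=[CH:6]1`, and read off the groups at the reacting atoms. C7 carries one hydrogen and is bonded to C3, to C5 and to a ring carbon bearing the dimethylamide group. C6 also carries one hydrogen, and it is bonded to O8, to C9 and to a ring carbon bearing the methyl group. Those two substituted ring carbons are bonded to each other.

As drawn, from left to right, this step is a retro-Diels-Alder loss of carbon dioxide from the bicyclic adduct of a 2-pyrone and an alkene.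

In the reactant, C3 is a carbonyl carbon with no hydrogen, and with O8 it forms an ester bridge from C7 to C6. C5 and C9 each carry one hydrogen and share the double bond of a second bridge, with C5 on C7 and C9 on C6. Two bonds break: C7-C3 and C6-O8. The departing atoms C3 and O8 leave with the carbonyl oxygen as `O=[C:3]=[O:8]`, and O8-C3 rises to a double bond. In the remaining carbon skeleton, C7-C5 rises to a double bond, C9-C6 rises to a double bond, and C5-C9 drops to a single bond. That skeleton is the cyclohexadiene `C[C@@H]1[CH:6]=[CH:9][CH:5]=[CH:7][C@H]1C(=O)N(C)C`, whose six ring atoms are C7, C5, C9, C6 and the two substituted carbons.

Every structure stays as optimised in the gas phase; a solvent model changes the energy alone; each barrier stands above the reactant at its lowest located minimum; the barriers told here are electronic energies, all at B3LYP-D3(BJ)/def2-SVP. From the gas phase to a conductor-like polarizable continuum model of acetonitrile this step's barrier goes from 31.7 kcal/mol to 29.7 kcal/mol, a shift of -2.0 kcal/mol with the change of medium. Among the steps counted for the class, 400 in all, the median shift of the barrier is -1.8 kcal/mol; eight of ten lie between -2.4 kcal/mol and -0.8 kcal/mol; this step, itself counted, lies within that span. Where a further step of this class comes in, the barrier in the gas phase less 1.8 kcal/mol serves as the estimate of the one in the conductor-like model of acetonitrile; the margin that goes with the estimate is 1.0 kcal/mol (so far does the span reach from its median); the margin takes up the spread of the shift: how near a continuum model comes to a real solvent is another matter; at 1.0 kcal/mol the margin is over half of the median's 1.8 kcal/mol: the rule says which way the barrier shifts rather than how far. On the present step 31.7 kcal/mol less 1.8 kcal/mol comes out at 29.9 kcal/mol; the barrier computed in the conductor-like model of acetonitrile is 29.7 kcal/mol, a distance of 0.2 kcal/mol, inside the margin; with nothing taken off the gap would be 2.0 kcal/mol.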